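The question: in the step `[H]/N=[C:3]([C:6](C)=O)/[CH:9]=[CH:5]\[CH3:7]>>C[CH:6]=O.N=[C:3]=[CH:9][CH:5]=[CH2:7]`, which bonds change between which atoms, what barrier does the step have in two kinds of calculation, and where does it stand among its like?

C3 is the imine carbon of the reactant. Its double bond runs to a nitrogen that bears one hydrogen, and its two single bonds run to C6 and to C9. C6 is the carbonyl carbon of an acetyl group: it bears a methyl group and a doubly bonded oxygen, and it carries no hydrogen. C9 opens a propenyl chain: C9 and C5 each bear one hydrogen and share a carbon-carbon double bond, and C5 carries C7, the methyl group at the end of the chain. H7 is one of the three hydrogens on C7.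

The steps of its class are taken from two public data sets and computed anew: those in which the same pattern of bonds between the same elements forms, breaks and changes in order.

The step takes one molecule to two. H7 passes from C7 to C6: C7-H7 breaks and C6-H7 forms. C6-C3 breaks in the same step; that bond is the one link between the acetyl group and the rest of the skeleton, so the molecule comes apart. Along the chain, C7-C5 rises to a double bond, C9-C5 drops to a single bond, and C3-C9 rises to a double bond. At the saddle point the reacting atoms H7, C7, C5, C9, C3 and C6 form a ring of six atoms. The products are acetaldehyde, in which C6 now bears the former H7 as its aldehyde hydrogen, and a vinyl ketenimine, in which C3 stands between two double bonds and C7 is a methylene end.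

Gas phase, electronic energies, barriers from the minimum at the reactant end of the path; the geometries come from B3LYP-D3(BJ)/def2-SVP.

The barrier of this step: 59.9 kcal/mol at B3LYP/def2-SVP; 58.6 kcal/mol at B3LYP-D3(BJ)/def2-SVP; the move, -1.3 kcal/mol.

For that change the class's median is -1.1 kcal/mol over 30 steps computed alike; eight of ten lie between -1.5 kcal/mol and -0.6 kcal/mol; this step lies inside that span.

A next step of this class computed alike: its barrier at B3LYP/def2-SVP plus the class's median, give or take 0.5 kcal/mol, is what to expect at B3LYP-D3(BJ)/def2-SVP: it held in eight of ten or more of these steps.

This step's own sum, 58.8 kcal/mol, misses its barrier at B3LYP-D3(BJ)/def2-SVP by 0.2 kcal/mol: within the allowance; with nothing added the two barriers lie 1.3 kcal/mol apart; this step is one of the 30 steps counted.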